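`Cl[C:5]#[N+:1][N-:9]c1ccccc1.OC[C:6]#[CH:3]>>OC[c:6]1[c:5](Cl)[n:1][n:9](-c2ccccc2)[cH:3]1`

`Cl[C:5]#[N+:1][N-:9]c1ccccc1.CC[C:6]#[CH:3]>>CC[c:6]1[c:5](Cl)[n:1][n:9](-c2ccccc2)[cH:3]1`

The pair shown is made of two reactions of a single class: from left to right as drawn, a 1,3-dipolar cycloaddition of a nitrile imine to an alkyne each time.

One swap separates the two drawings: the hydroxymethyl member has a hydroxymethyl group where the ethyl member has an ethyl group. Left-hand side, both members: two molecules. One is the nitrile imine, a chain of C5, N1 and N9, with chlorine on C5, a phenyl ring on N9, a triple bond between C5 and N1, and formal charges of plus on N1 and minus on N9. The other is the alkyne, with a triple bond between C6 and C3, a hydrogen on C3, and the varied group on C6. Right-hand side, both members: one molecule, with a five-membered ring of C6, C5, N1, N9 and C3. New bonds, same two in each member: C5-C6 and N9-C3. Gone: both triple bonds and both formal charges, while each of those atom pairs stays bonded inside the ring. Now the varied group's position. On the left it stands directly on the alkyne carbon C6; on the right it stands directly on the ring carbon C6, one end of the new bond C5-C6. So on both sides it sits on an atom whose bonds change.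

The same structures, optimised at B3LYP-D3(BJ)/def2-SVP, are used for both kinds of energy, and the harmonic frequencies come from that level; lower means more negative or less positive, and a lower member is named only where the two differ by more than 1.0 kcal/mol; both reaction energies are defined alike: the difference between the separate, relaxed molecules of the two sides, with the left-hand side subtracted; the level B3LYP-D3(BJ)/def2-SVP and the gas phase are common to the four reaction energies; in the free energies the temperature is 298.15 K and each molecule is an ideal gas at 1 atm; where two molecules become one, the free motion of two is traded for vibration in one, and the entropy so lost puts the reaction energy in free energy above the electronic one.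

In electronic energy the reaction energy of the hydroxymethyl member is -115.1 kcal/mol and that of the ethyl member -113.3 kcal/mol; the difference comes to 1.8 kcal/mol, and the lower value belongs to the hydroxymethyl member.

The hydroxymethyl member has a reaction energy of -96.1 kcal/mol in free energy, the ethyl member one of -94.3 kcal/mol: a difference of 1.8 kcal/mol, and the hydroxymethyl member lies lower.

The ethyl member's reaction energy less the hydroxymethyl member's equals the energy of an exchange on paper, in which the ethyl member's reaction runs forwards and the hydroxymethyl member's backwards.

The step from electronic energy to free energy changes the reaction energy of the hydroxymethyl member by +19.0 kcal/mol and that of the ethyl member by +19.0 kcal/mol; the difference is +1.8 kcal/mol both times: unchanged to the tenth.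

From 136 reactions of this class 114 pairs were formed and counted: one reaction energy shifts by 19.5 kcal/mol and a pair's difference by 0.4 kcal/mol (median sizes); in eight pairs out of ten the difference changes by 1.0 kcal/mol at most; 87 pairs can be ranked in electronic energy, and in free energy the ranking is unchanged in 83, reversed in 1 and lost, as too close, in 3; this pair was itself counted.

For a pair of the class that was not counted, no correction is applied: the difference in electronic energy is taken over in free energy, and eight times out of ten that misses by 1.0 kcal/mol or less; the ranking is kept in 83 of 87 ranked pairs; single reaction energies are shifted at least twice as much, 19.5 kcal/mol against 0.4 kcal/mol in the median; the 1.0 kcal/mol reflects how the differences scatter, not how accurate the harmonic treatment is.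

In this pair the difference is the same to the tenth at both settings, within the rule's 1.0 kcal/mol; the hydroxymethyl member stays the lower member, in electronic energy and in free energy.

How often such an estimate holds was counted on some computed cases of the class; for further cases it may hold less often.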